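Reaction as drawn: `[CH:5]#[N+:9][NH-:2].CO/[CH:8]=[CH:3]/C>>CO[C@@H:8]1[CH:5]=[N:9][NH:2][C@H:3]1C`. As drawn, from left to right, this step is a 1,3-dipolar cycloaddition of a nitrile imine to an alkene.

Start with what sits on the reacting atoms. The nitrile imine `[CH:5]#[N+:9][NH-:2]` carries hydrogens alone: one on C5, one on N2, and none on N9, the atom between them. Its three atoms stand in a row, with C5-N9 drawn as a triple bond and N9-N2 as a single bond. The formal charges are plus on N9 and minus on N2.

The alkene `C/[CH:3]=[CH:8]/OC` is the molecule with groups on it. C8 bears a methoxy group and one hydrogen, C3 bears a methyl group and one hydrogen, and C8-C3 is the double bond. The stereo marks put the methoxy and methyl groups on opposite sides of that double bond.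

Now the connections, as drawn. Two bonds form. C5-C8 forms, joining the carbon end of the nitrile imine to the methoxy-bearing carbon of the alkene. N2-C3 forms, joining the nitrogen end to the methyl-bearing carbon. C8-C3 drops to a single bond, and C5-N9 drops to a double bond. At the saddle point the reacting atoms C5, N9, N2, C3 and C8 form a ring of five atoms.

The product `CO[C@@H:8]1[CH:5]=[N:9][NH:2][C@H:3]1C` is one molecule with a new ring of five atoms, three carbons and two adjacent nitrogens, and it carries no formal charges. In that ring C5 bears one hydrogen, N2 bears one hydrogen, N9 bears none, C8 bears the methoxy group and C3 bears the methyl group. C8 and C3 are now drawn as stereocentres.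

Counted from the separated molecules; in this class two molecules meet at the saddle point; all at B3LYP-D3(BJ)/def2-SVP, geometries and harmonic frequencies too, as ideal gases at 298.15 K and 1 atm each. The Gibbs free energy of activation is the electronic barrier plus the changes in zero-point energy and thermal enthalpy, plus the entropy term, which is minus the temperature times the change in entropy. 9.5 kcal/mol in electronic energy, 21.7 kcal/mol in free energy: a correction of +12.2 kcal/mol. The entropy term alone comes to +11.8 kcal/mol: at the saddle point two molecules move as one unit, and free motion has turned into vibration. Over 176 counted reactions of the class: a median of +13.2 kcal/mol, +12.5 kcal/mol to +14.3 kcal/mol for four in five; here it lies under that range. For a further reaction of the class: its electronic barrier plus 13.2 kcal/mol, margin 1.1 kcal/mol: enough in at least four of five counted reactions. Here: 9.5 kcal/mol plus 13.2 kcal/mol makes 22.7 kcal/mol, against 21.7 kcal/mol computed: 1.0 kcal/mol apart, inside the margin; the margin is the longer of that range's two sides from the median, so a reaction beyond the end nearer the median can still lie inside it.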